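`C[Si](C)(C)[C@@H:3]1[C:2](=O)[CH:7]=[C:4]1C1CC1`

On the ring as drawn, C3 carries a trimethylsilyl group and one hydrogen, and it sits right next to the carbonyl carbon C2. The other neighbour of C3 is C4, which carries a cyclopropyl group and is doubly bonded to C7. C7 has one hydrogen and closes the four-membered ring back to C2. The ring atoms are therefore C2, C3, C4 and C7, with the carbonyl oxygen outside the ring on C2. The silyl group and the cyclopropyl group stand on neighbouring ring carbons, and C3 is the one stereocentre in the drawing.

The reaction as drawn is `C[Si](C)(C)[C@@H:3]1[C:2](=O)[CH:7]=[C:4]1C1CC1>>C[Si](C)(C)/[CH:3]=[C:4](\C1CC1)[CH:7]=[C:2]=O`.

As drawn, from left to right, this step is an electrocyclic ring opening of a cyclobutenone to a vinylketene.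

Set the two sides next to each other and the changes can be read straight off. The ring bond C2-C3 breaks. C2-C7 rises to a double bond, and C2 keeps its double bond to oxygen, giving the ketene end of the chain. C4-C3 rises to a double bond, with the silyl group on one of its carbons and the cyclopropyl group on the other. C7-C4 drops to a single bond. Nothing new gets joined: one connection goes, and the other three bonds between these atoms only change order. The silyl group and the cyclopropyl ring appear unchanged on both sides.

What can be worked out from that drawing alone? The forecaster reasoned that the silicon group would weaken the bond that has to break. It expected the cyclopropyl group on C4 to help as well. It concluded that both groups would bring the barrier down. The forecaster assumed that opening the four-membered ring would release energy. It expected the change from ketone to ketene to give much of that back, so the overall energy change should be small. It concluded that the transition state would then lie near the middle of the path. The forecaster pictured bond breaking and twisting going together through a single saddle point, and it inferred that the path would have one stage.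

Now for the calculation. Barriers are counted from the minimum at the reactant end of the path; unless something else is named they are given in electronic energy, in the gas phase, at B3LYP-D3(BJ)/def2-SVP. For the bonds, by bond order is meant the Wiberg bond order in the IAO basis.

One bond on the list is lost outright. The bond to look at is C2-C3.

At 5% of the stretch of the path in which the bonds change the electronic energy at B3LYP-D3(BJ)/def2-SVP in the gas phase is 10.6 kcal/mol above the minimum at the reactant end of the path, with C2-C3 at 1.66 Å (bond order 0.86).

Where does the transition state lie? The transition state lies at 58% of the stretch of the path in which the bonds change. The blind forecast that the transition state would be central holds: judged by how far the bond changes have come, the transition state is central.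

How high is that saddle point? The calculation gives a barrier of 24.5 kcal/mol in electronic energy above the minimum at the reactant end of the path at B3LYP-D3(BJ)/def2-SVP in the gas phase. Beside it stands a barrier of 27.5 kcal/mol in electronic energy above the minimum at the reactant end of the path at ωB97M-V/def2-TZVP//B3LYP-D3(BJ)/def2-SVP in the gas phase. On the height of the climb, the blind forecast of 26.0 kcal/mol for the barrier in electronic energy above the minimum at the reactant end of the path at B3LYP-D3(BJ)/def2-SVP in the gas phase was 1.5 kcal/mol too high, which counts as a hit. As for the course of the bond changes, the blind forecast that the path would run in one stage holds: along the path the bonds change in one stage.

Beyond the saddle point the same bond is the one to check. How much of the link between C2 and C3 is left as the stretch runs out?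

At 97% of the stretch of the path in which the bonds change the electronic energy at B3LYP-D3(BJ)/def2-SVP in the gas phase is 15.3 kcal/mol above the minimum at the reactant end of the path, with C2-C3 at 2.49 Å (bond order 0.10). The point at 97% of that stretch is not the path's end: its energy stands 12.9 kcal/mol above the minimum at the product end of the path. The path closes with a 2.4 kcal/mol reaction energy in electronic energy between the minima at the two ends of the path at B3LYP-D3(BJ)/def2-SVP in the gas phase.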